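The 3-furyl member reacts as `O=[C:6]1[CH2:5][C@@:2](c2ccoc2)(C(F)(F)F)[O:8]1>>O=[C:6]=[CH2:5].FC(F)(F)[C:2](c1ccoc1)=[O:8]`, and the trifluoroacetyl member reacts as `O=C(C(F)(F)F)[C@:2]1(C(F)(F)F)[CH2:5][C:6](=O)[O:8]1>>O=[C:6]=[CH2:5].O=C(C(F)(F)F)[C:2](C(F)(F)F)=[O:8]`. The two reactions drawn here belong to one class: read from left to right, each is a [2+2] cycloreversion of a beta-lactone to a ketene and a carbonyl compound.

The single change between the two structures is the group on C2: a furan ring in the 3-furyl member, a trifluoroacetyl group in the trifluoroacetyl member. Each reactant is a four-membered ring of C2, C5, C6 and O8. C6 is the lactone carbonyl carbon and carries its own doubly bonded oxygen outside the ring, C5 is a methylene carbon, and O8 is the ring oxygen that links C6 to C2. C2 has no hydrogen: besides C5 and O8 it bears a trifluoromethyl group, present in both members, and the group that is changed. The furan ring has four carbons and one oxygen, and it is joined to C2 through a ring carbon that is not next to that oxygen. The trifluoroacetyl group is a ketone carbonyl whose carbon is joined to C2 and which carries a second trifluoromethyl group.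

In both reactions C5-C2 and O8-C6 break, while C5-C6 and C2-O8 each rise to a double bond. The changed group therefore stands directly on a reacting atom. One product is ketene in both reactions, built from C5, C6 and the oxygen on C6. The other holds the new carbonyl C2-O8: in the 3-furyl member a ketone bearing the furan ring and a trifluoromethyl group, in the trifluoroacetyl member a diketone with two carbonyl groups side by side, each bearing a trifluoromethyl group.

The zero of both barriers is the reactant at its lowest located minimum; which barrier is the lower is said only for gaps over 1.0 kcal/mol; every barrier below is computed at B3LYP-D3(BJ)/def2-SVP in the gas phase; both kinds of energy are computed on one set of geometries, optimised at B3LYP-D3(BJ)/def2-SVP, with the harmonic frequencies from there; zero-point-corrected means that the zero-point energy of the harmonic vibrations is added to the electronic energy. The 3-furyl member comes to a barrier of 50.8 kcal/mol in electronic energy, the trifluoroacetyl member to one of 52.6 kcal/mol; the gap is 1.8 kcal/mol, and the lower barrier is the 3-furyl member's. The barriers in the zero-point-corrected energy are 48.1 kcal/mol for the 3-furyl member and 49.4 kcal/mol for the trifluoroacetyl member: the two lie 1.3 kcal/mol apart, and the 3-furyl member has the lower barrier. With the change of the kind of energy the 3-furyl member's barrier moves by -2.7 kcal/mol and the trifluoroacetyl member's by -3.2 kcal/mol: the gap (the trifluoroacetyl member's barrier less the 3-furyl member's) goes from +1.8 kcal/mol to +1.3 kcal/mol and so moves by 0.5 kcal/mol. Across 170 counted pairs of 138 reactions in this class, by size, the median move is 3.0 kcal/mol for a barrier and 0.2 kcal/mol for a gap, and eight gaps of ten move by 0.5 kcal/mol or less; of the 129 pairs whose gap is called in electronic energy, the order in the zero-point-corrected energy is the same in 124, the reverse in none and too close to call in 5; this pair is one of those counted. Turning to a further pair of the class, the estimate of the gap in the zero-point-corrected energy is the gap in electronic energy, to within 0.5 kcal/mol in eight cases of ten; the barriers themselves move at least twice as far: 3.0 kcal/mol in the median against 0.2 kcal/mol; these numbers are on the change of the kind of energy alone, not on how true the harmonic treatment is. This pair's gap moves by 0.5 kcal/mol, within the allowance of 0.5 kcal/mol; the pair's order holds: the 3-furyl member has the lower barrier in electronic energy and in the zero-point-corrected energy.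

How often such an estimate holds was counted on some computed cases of the class; for further cases it may hold less often.

Outside that comparison, on the same geometries, the more reliable ωB97M-V/def2-TZVP gives electronic barriers of 58.0 kcal/mol for the 3-furyl member and 53.2 kcal/mol for the trifluoroacetyl member. By those values the trifluoroacetyl member has the lower barrier, the reverse of the order found above. With zero-point energy, by the same corrections as above, they become 55.3 kcal/mol for the 3-furyl member and 50.0 kcal/mol for the trifluoroacetyl member, so there the trifluoroacetyl member has the lower barrier, the reverse of the order found above.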